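The bonds to make and break come straight from the drawing: `[CH:3]#[N+:4][S-:8].C1C[C:1](=[O:5])C1>>C1C[C:1]2(C1)[S:8][N:4]=[CH:3][O:5]2`. As drawn, from left to right, this step is a 1,3-dipolar cycloaddition of a nitrile sulfide to a carbonyl group. C3-O5 and S8-C1 are the two new bonds. O5-C1 drops to a single bond, and C3-N4, triple in the nitrile sulfide, is double in the product. The nitrile sulfide is a chain of three heavy atoms: C3 carries one hydrogen, N4 bears the formal positive charge and S8, at the end of the chain, bears the formal negative charge. The other molecule is cyclobutanone, whose C1 is the carbonyl carbon of a four-membered carbon ring, with two methylene groups as its neighbours. In the product, C1 carries O5 and S8 and belongs to two rings: the four-membered carbon ring and a new five-membered ring of C1, S8, N4, C3 and O5. Every structure stays as optimised in the gas phase; a solvent model changes the energy alone; the level is B3LYP-D3(BJ)/def2-SVP throughout, and the kind of energy is electronic; a barrier is counted from the separated molecules. This step's barrier is 6.5 kcal/mol in the gas phase and 11.0 kcal/mol in a conductor-like polarizable continuum model of acetonitrile; that makes a shift of +4.5 kcal/mol. Taking the 49 counted steps of the class together, the barrier shifts by a median of +3.8 kcal/mol, in eight of ten steps by +2.1 kcal/mol to +5.4 kcal/mol; this step, itself counted, lies within that span. If a further step of this class is in question, the class's rule gives that step's barrier in the conductor-like model of acetonitrile as the one in the gas phase plus 3.8 kcal/mol; the margin on that is 1.7 kcal/mol, the farthest that the span runs from its median; no error of a continuum model is in that margin, only the spread of the shift. Taking this step as the case, 6.5 kcal/mol plus 3.8 kcal/mol is 10.3 kcal/mol; the calculation in the conductor-like model of acetonitrile gives 11.0 kcal/mol, and that leaves 0.7 kcal/mol, inside the margin; with nothing added the gap would be 4.5 kcal/mol.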